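Let us begin with what the forecaster could see. On its board stood the two structures, the bonds that change, the level, the medium and the question; what it could not see was any number of the calculation. We write the step the same way, from left to right: `Br[c:9]1o[cH:8][cH:1][cH:6]1.O=C1C=C(Cl)C(=O)[CH:4]=[CH:7]1>>O=C1C=C(Cl)C(=O)[C@H:4]2[C@:9]3(Br)O[C@@H:8]([CH:1]=[CH:6]3)[C@@H:7]12`. As drawn, from left to right, this step is a Diels-Alder reaction. Partner A is `Br[c:9]1[cH:6][cH:1][cH:8]o1`, which bears C1, C6, C8 and C9, and partner B is `O=C1[CH:7]=[CH:4]C(=O)C(Cl)=C1`, which bears C4 and C7.

Let us read the drawing carefully. In partner A the five-membered ring holds one oxygen, and that oxygen is bonded to C9 and to C8. C9 carries the bromine and C8 carries a hydrogen. C6 and C1 are the two inner carbons between them, with C6 bonded to C9 and C1 bonded to C8. Partner B is a six-membered ring with two carbonyl groups. C4 and C7 are joined by a double bond, each carries a hydrogen, and each is bonded to a carbonyl carbon. The chlorine stands on the other carbon-carbon double bond of that ring. On the product side two bonds form, C9-C4 and C8-C7. C6-C1 rises to a double bond, while C9-C6, C1-C8 and C4-C7 each drop to a single bond.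

What would somebody make of this with no computer at hand? The forecaster reasoned that the two carbonyl groups would pull density away from C4 and C7, and that the chlorine would add to that pull. It reasoned that the ring oxygen would push density into the diene carbons of partner A. The forecaster argued that partner A would still be reluctant, because its ring would have to give up a special stabilisation. The forecaster expected a further cost from two molecules becoming one, since the lost freedom of translation and rotation should push the free energy barrier well above the electronic one. It thought that the bromine on C9 would keep C9-C4 the longer forming bond, and it expected C8-C7 to be noticeably shorter at the transition state. The forecaster assumed that the adduct would lie only slightly below the reactants, and it concluded that the transition state would be central.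

Now to the calculation, one question at a time. The path runs in one stage, and its saddle point carries a single imaginary frequency of 519i cm-1. Inside that mode, of the stretching of the two forming bonds in the imaginary mode, C8-C7 makes up 65%. The reacting atoms of this endo transition state form a ring of six atoms.

We take the forming bonds one by one. The optimised structure has a C9-C4 distance of 2.18 Å at the transition state. The forecast of 2.45 Å for C9-C4 is 0.27 Å longer than the calculated value. Across the ring from it we find a C8-C7 distance of 1.97 Å. The forecast of 2.15 Å for C8-C7 is 0.18 Å longer than the calculated value. For scale, the path ends with a C9-C4 distance of 1.59 Å at the product end of the path and a C8-C7 distance of 1.58 Å.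

Energies are next on the board. The level is ωB97M-V/def2-TZVP//B3LYP-D3(BJ)/def2-SVP in the gas phase, the energies are given in free energy (harmonic, 1 atm) and a barrier is counted from the separated molecules, unless something else is named. Bending the two molecules into their saddle geometry has a price: the electronic distortion energy of partner A at B3LYP-D3(BJ)/def2-SVP in the gas phase, 25.8 kcal/mol, is larger than that of partner B, 14.0 kcal/mol. The distorted partners then meet with an electronic interaction energy of -28.7 kcal/mol between the two distorted partners at the transition state at B3LYP-D3(BJ)/def2-SVP in the gas phase. On the frontier orbitals, the gap from the HOMO of partner A to the LUMO of partner B at B3LYP-D3(BJ)/def2-SVP, 2.4 eV, is smaller than the gap from the HOMO of partner B to the LUMO of partner A at B3LYP-D3(BJ)/def2-SVP, 7.6 eV. Electronic energy comes up once more for the whole climb, with an 11.0 kcal/mol barrier at B3LYP-D3(BJ)/def2-SVP in the gas phase, in electronic energy, above the separated molecules. In free energy the calculation arrives at a 28.2 kcal/mol barrier at ωB97M-V/def2-TZVP//B3LYP-D3(BJ)/def2-SVP in the gas phase, in free energy (harmonic, 1 atm), above the separated molecules. The blind forecast of 28.0 kcal/mol for the barrier in free energy (harmonic, 1 atm) above the separated molecules at ωB97M-V/def2-TZVP//B3LYP-D3(BJ)/def2-SVP in the gas phase lies 0.2 kcal/mol under the calculated value and counts as a hit. Across the whole step we then write down a reaction energy of 3.2 kcal/mol at ωB97M-V/def2-TZVP//B3LYP-D3(BJ)/def2-SVP in the gas phase, in free energy (harmonic, 1 atm), between the separate, relaxed molecules of the two sides.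

That leaves the look of the transition state, and for that we turn to bond orders. Bond orders are Wiberg bond orders in the IAO basis, at B3LYP-D3(BJ)/def2-SVP. For the two new bonds, the bond order of C8-C7 at the transition state, 0.51, is larger than that of C9-C4, 0.39. Within the ring of partner A we read a C6-C1 bond order of 1.61 at the transition state, a C9-C6 bond order of 1.23 and a C1-C8 bond order of 1.21. The double bond of partner B stands at a C4-C7 bond order of 1.30. How far have the two new bonds come? C9-C4 has covered 42% of the way to its product bond order, and C8-C7 has covered 55% of the way to its product bond order. On average the two forming bonds stand at 48% of their change in bond order. The blind forecast that the transition state would be central holds: the transition state is central.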